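How close can a forecast of this step come if it starts from the drawing alone?

Let us begin with what the forecaster could see, and what not. The forecaster had the drawn reaction, the bonds that change, the level, the medium and the question, while every number of the calculation stayed hidden from it. Here is the reaction: `C[S:8][O:3][C@@H:2](c1ccccc1F)[C:5]#[CH:1]>>C[S@:8]([CH:1]=[C:5]=[CH:2]c1ccccc1F)=[O:3]`.

The step drawn here, read from left to right, is a [2,3]-sigmatropic rearrangement of a propargylic sulfenate to an allenyl sulfoxide.

Read the left side first. C2 carries the fluorinated aryl ring and O3, O3 is joined to S8, and S8 bears a methyl group. C2 is also bonded to C5, and C5 is triply bonded to the terminal carbon C1. On the right, S8 holds both O3 and C1, and C1, C5 and C2 make up the allene. So C1-S8 forms and C2-O3 breaks. The reacting atoms S8, O3, C2, C5 and C1 form a ring of five atoms at the transition state.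

Now follow the forecaster's reasoning from those structures. The forecaster reasoned that no charges would need to be separated, and it expected the rearrangement to run readily at ordinary temperatures without catalysis. The aryl ring on C2 should take up the partial positive charge on that carbon, so C2-O3 should be clearly elongated at the transition state. The forecaster reasoned that sulfur bonds would be long, so the new bond C1-S8 should still be stretched there. The forecaster argued that a sulfur-oxygen double bond would be worth far more than the weak single bond of the reactant, so the step should have a large driving force. The forecaster judged that this driving force and the stretching of C2-O3 would balance, and a central transition state should result.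

Now let us go through the calculation, one question at a time. The path has a single stage, and its saddle point has a single imaginary frequency of 229i cm-1.

Take the bond that breaks. The reactant has a C2-O3 distance of 1.43 Å at the reactant end of the path. The optimised structure has a C2-O3 distance of 1.93 Å at the transition state. The forecast of 2.05 Å for C2-O3 proved 0.12 Å too long, which counts as a hit.

Turn to the new bond, where the optimised structure has a C1-S8 distance of 2.60 Å. The forecast of 2.45 Å for C1-S8 proved 0.15 Å too short, which counts as a hit. At the close of the path stands a C1-S8 distance of 1.85 Å at the product end of the path.

Lengths are one measure, and bond orders are another. Bond orders are Wiberg bond orders in the IAO basis and charges are IAO charges, at B3LYP-D3(BJ)/def2-SVP. The saddle point carries a bond order of 0.23 for C1-S8 at the transition state and a bond order of 0.44 for C2-O3. Next to them stand a bond order of 1.30 for C5-C2, a bond order of 1.13 for O3-S8 and a bond order of 2.54 for C1-C5. Oxygen O3 carries a charge of -0.50 e on O3 at the reactant end of the path and a charge of -0.64 e on O3 at the transition state. Its partner S8 carries a charge of 0.33 e on S8 at the reactant end of the path and a charge of 0.60 e on S8 at the transition state.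

How far has each bond come? C1-S8 stands at 29% of its change in bond order, and C2-O3 stands at 53% of its change in bond order. On average the two forming and breaking bonds stand at 41% of their change in bond order. C2-O3 is further along than C1-S8 at the transition state. Of the stretching of the two forming and breaking bonds in the imaginary mode, C2-O3 makes up 55%.

And where does the saddle point stand as a whole? The blind forecast that the transition state would be central holds: the saddle point is central.

That leaves the energies. The level is ωB97M-V/def2-TZVP//B3LYP-D3(BJ)/def2-SVP in the gas phase, the energies are given in free energy (harmonic, 1 M) and a barrier is counted from the reactant at its lowest located minimum, unless something else is named. The step as a whole comes with a -6.3 kcal/mol reaction energy in free energy (harmonic, 1 M) between the reactant and the product, each at its lowest located minimum at ωB97M-V/def2-TZVP//B3LYP-D3(BJ)/def2-SVP in the gas phase. A continuum around the molecule is worth a look as well. Going from the gas phase to the SMD (solvation model based on density) continuum model of acetonitrile at B3LYP-D3(BJ)/def2-SVP, in electronic energy, moves the barrier, counted from the reactant at its lowest located minimum, by 0.4 kcal/mol: the two values count as about the same.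

Now the climb itself. Keeping the structures of the saddle point and of the minima on both sides as B3LYP-D3(BJ)/def2-SVP gave them, the barrier in free energy (harmonic, 1 M) above the reactant at its lowest located minimum in the gas phase is 17.5 kcal/mol at B3LYP-D3(BJ)/def2-SVP, 17.4 kcal/mol at B3LYP/6-31G(d), 26.5 kcal/mol at M06-2X/6-311+G(d,p), 24.0 kcal/mol at M06-2X/def2-TZVP and 23.0 kcal/mol at ωB97M-V/def2-TZVP. The blind forecast of 20.0 kcal/mol for the barrier in free energy (harmonic, 1 M) above the reactant at its lowest located minimum at ωB97M-V/def2-TZVP//B3LYP-D3(BJ)/def2-SVP in the gas phase proved 3.0 kcal/mol too low.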